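The first thought goes to the two partners that meet in `[c:5]1([cH:2][cH:3]ccc1CC(O)=O)OCC[C@H]1C(=O)N(c2ccccc2O1)C.[C:8](F)(F)F>>N1(C([C@H](CCO[C:5]2[C@H:2]([CH:3]=CC=C2CC(=O)O)[C:8](F)(F)F)Oc2ccccc21)=O)C`. The forecaster thought the three fluorines would make the trifluoromethyl radical strongly electrophilic. The forecaster reasoned that the ether oxygen on C5 would raise the electron density at C2. In kind, the step is an addition of a small carbon radical to a carbon of a six-membered aromatic ring.

What changes in the drawing? C2-C8 is the one new bond, and C2 bears its hydrogen on both sides. In the product C5-C2 and C2-C3 each drop to a single bond.

How high should the barrier be? The forecaster expected this polarity match to leave very little electronic barrier. It reasoned that the strong new carbon-carbon bond would repay the loss of the aromatic ring. The forecaster argued that the free energy barrier would come mainly from the entropy cost of joining two separate species. It thought soft new modes would give part of that cost back.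

What should the transition state look like? The forecaster reasoned that so clearly exothermic an addition should have an early transition state. It expected C2-C8 to be long there and the ring to be little distorted.

What do the energies come to? For all that comes now, the measure is gas-phase free energy (1 atm, 298 K, low modes after Grimme), from the separate molecules. Energies and coordinates were computed with OrbMol v2, a neural network potential. The whole step carries a -8.6 kcal/mol reaction energy between the separated, relaxed molecules of the two sides. The addition itself has a 15.6 kcal/mol barrier. The blind forecast of 11.0 kcal/mol for the barrier ended up 4.6 kcal/mol too low. The barrier belongs to a single starting conformer.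

What happens to the two ring bonds at C2? The calculation returns C5-C2 measuring 1.39 Å at the path's start and C2-C3 measuring 1.39 Å at the reactant end. Next come C5-C2 measuring 1.42 Å in the transition state and C2-C3 measuring 1.41 Å in the transition structure. The optimised structures then give C5-C2 measuring 1.50 Å at the path's product end and C2-C3 measuring 1.50 Å at the end of the path.

And the new bond? Its reference is C2-C8 measuring 1.54 Å at the path's product end. The saddle point has C2-C8 measuring 2.20 Å in the transition structure. The forecast of 2.34 Å for C2-C8 was 0.14 Å too long. The potential aims to copy ωB97M-V/def2-TZVPD. The energy of the separated reactants was raised by four tenths of a kcal/mol, a correction fitted to DFT on related steps.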